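Silicon on oxygen at one end of a five-atom chain, nitrogen with a cyclopropyl ring at the other: `C[SiH:4](C)[O:1]/[CH:7]=[CH:3]\[CH:6]=[N:9]\C1CC1>>C[SiH:4](C)[N:9](C1CC1)/[CH:6]=[CH:3]\[CH:7]=[O:1]`.

Left side, atom by atom. Si4 carries two methyl groups and one hydrogen, and its fourth bond goes to O1. O1 sits on C7, and C7 is one end of the C3-C7 double bond. C3 is joined by a single bond to C6, and C6 is double-bonded to N9. Each of the three chain carbons carries one hydrogen, so no group other than the silyl group and the cyclopropyl ring hangs on the chain. N9 bears the cyclopropyl ring, a three-membered carbon ring that takes part in none of the bond changes. As drawn, O1 and C6 stand on the same side of the C3-C7 double bond, and C3 and the cyclopropyl ring stand on opposite sides of the N9-C6 double bond.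

Right side. Si4 now sits on N9 and still has both methyl groups and its hydrogen. N9 has three single bonds: to Si4, to C6 and to the cyclopropyl ring. O1 has lost its silicon and is the oxygen of an aldehyde group at C7. The carbon-carbon double bond of the chain now lies between C3 and C6, with N9 and C7 on the same side of it.

Reading the two sides against each other: one bond forms, N9-Si4, and one breaks, O1-Si4. The chain holds two double bonds on each side, and each of them has shifted by one position. The silyl group has travelled from one end of the chain to the other in a single step. How high is the pass on that trip?

Each number in a solvent rests on single points at the gas-phase geometries, in electronic energy at B3LYP-D3(BJ)/def2-SVP, and is set against the gas phase; the barrier is counted from the minimum at the reactant end of the path; up to 0.5 kcal/mol counts as about the same. For this silyl shift the calculation finds a barrier of 3.8 kcal/mol in the gas phase. In acetonitrile the conductor-like model lowers the barrier by 1.3 kcal/mol and SMD lowers it by 1.3 kcal/mol. In toluene the conductor-like model lowers the barrier by 0.7 kcal/mol and SMD lowers it by 0.6 kcal/mol. Acetonitrile leaves the barrier 0.6 kcal/mol below where toluene leaves it, both in the conductor-like model. The charges are IAO charges. The labelled atoms are O1, Si4, N9 and the chain carbons C7, C3 and C6: N9-Si4 forms, O1-Si4 breaks, C6-C3 rises to a double bond, C7-O1 rises to a double bond, N9-C6 drops to a single bond and C3-C7 drops to a single bond. The labelled atoms bear about as much charge, whatever its sign, at the transition state as at the reactant end of the path. Take 100 steps computed alike whose labelled atoms bear about as much charge, signs aside, at the transition state: acetonitrile in the conductor-like model lowers the barrier in 51 of them, leaves it about the same in 33 and raises it in 16; this step is among the 51 with the lower barrier; in SMD acetonitrile lowers this step's barrier.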